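`C[c:7]1[nH][c:1](N)[cH:4][cH:8]1`

An amino group sits on C1 and a methyl group on C7 of the reactant in `C[c:7]1[nH][c:1](N)[cH:4][cH:8]1>>C[C@:7]12N[C@@:1]1(N)[CH:4]=[CH:8]2`. Steps of two public data sets, computed anew, with the same pattern of forming, breaking and order-changing bonds between the same elements make up its class. The reactant `C[c:7]1[cH:8][cH:4][c:1](N)[nH]1` is a pyrrole, a five-membered ring of four carbons and one nitrogen. As drawn, the ring holds two carbon-carbon double bonds, C1-C4 and C7-C8, joined by the single bond C4-C8. C1 is bonded to the ring nitrogen, to C4 and to the nitrogen of the amino group. C7 is bonded to the ring nitrogen, to C8 and to the methyl carbon. C4 and C8 each carry one hydrogen, and the ring nitrogen carries one hydrogen as well. C1 and C7 are both neighbours of the ring nitrogen, and the reactant has no bond between them. In the step, C1-C7 forms across the ring. C1-C4 drops to a single bond, C7-C8 drops to a single bond, and C4-C8 rises to a double bond. No bond breaks as drawn, and every hydrogen stays on its atom. The ring nitrogen remains bonded to both C1 and C7. The product `C[C@@:7]12[CH:8]=[CH:4][C@:1]1(N)N2` is bicyclic: the new bond C1-C7 is shared by a three-membered ring of C1, C7 and the nitrogen and a four-membered ring of C1, C4, C8 and C7, which contains the double bond C4-C8. C1 now bears the amino group and C7 the methyl group, each on a carbon with four bonds to other heavy atoms, and each of the two is a stereocentre as drawn. Geometries from B3LYP-D3(BJ)/def2-SVP; on them electronic energies in the gas phase, barriers from the minimum at the reactant end of the path. 95.8 kcal/mol at M06-2X/def2-TZVP, 95.3 kcal/mol at ωB97M-V/def2-TZVP: this step's barrier moves by -0.5 kcal/mol between the two. Over 60 steps of the class, computed alike, that change has a median of -1.2 kcal/mol; its middle eight tenths run from -1.9 kcal/mol to -0.7 kcal/mol: this step lies over the upper end of that span. Add the class's median to a barrier at M06-2X/def2-TZVP: in eight of ten or more of these steps the sum lay within 0.7 kcal/mol of the barrier at ωB97M-V/def2-TZVP; on a next step of the class allow for as much. On this step itself 95.8 kcal/mol with the median added gives 94.6 kcal/mol, 0.7 kcal/mol from the 95.3 kcal/mol at ωB97M-V/def2-TZVP: within that allowance; the allowance is the longer of the span's two sides, so a step beyond the span's nearer end can still lie within the allowance; without the median added the miss is 0.5 kcal/mol; this step is one of the 60 steps counted.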